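Step first, straight from the drawing. In `COC(=O)[C:1](C#N)=[N+:5]=[N-:3]` the diazo carbon C1 carries a methyl ester group and a cyano group, C1 is bonded to N5, and N5 is bonded to the terminal N3. In `C[C:8]#[C:7]C=O` the triple bond joins C7 and C8: C7 carries the aldehyde group and C8 carries a methyl group. As drawn, from left to right, this step is a 1,3-dipolar cycloaddition of a diazo compound to an alkyne. The drawn product `COC(=O)[C@@:1]1(C#N)[N:5]=[N:3][C:8](C)=[C:7]1C=O` has a five-membered ring made of C1, N5, N3, C8 and C7, and C1 keeps both of its groups. C1-C7 and N3-C8 are the two new bonds. C1-N5 drops to a single bond, and C7-C8 is drawn triple on the left and double on the right. At the saddle point the reacting atoms form a ring of five atoms.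

The saddle point and the minima on both sides were optimised at B3LYP-D3(BJ)/def2-SVP. Every other level here is a single point on those geometries. Open questions for later me: how high is the barrier at the geometry's own level, what does each other level give for this same saddle point, and how large is each shift?

Convention for everything below: the level is B3LYP-D3(BJ)/def2-SVP in the gas phase and the energies are given in electronic energy, unless something else is named; a barrier is counted from the separated molecules. For the starting level, the calculation has a 14.5 kcal/mol barrier in electronic energy above the separated molecules at B3LYP-D3(BJ)/def2-SVP in the gas phase. Between the two ends of the step it has a reaction energy of -41.6 kcal/mol in electronic energy between the separate, relaxed molecules of the two sides at B3LYP-D3(BJ)/def2-SVP in the gas phase.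

Three single points come next, one level at a time. The first brings a 22.3 kcal/mol barrier in electronic energy above the separated molecules at B3LYP/6-31G(d)//B3LYP-D3(BJ)/def2-SVP in the gas phase. For the two ends of the step it brings a reaction energy of -35.9 kcal/mol in electronic energy between the separate, relaxed molecules of the two sides at B3LYP/6-31G(d)//B3LYP-D3(BJ)/def2-SVP in the gas phase. In electronic energy in the gas phase, the change from B3LYP-D3(BJ)/def2-SVP to B3LYP/6-31G(d)//B3LYP-D3(BJ)/def2-SVP raises the barrier, counted from the separated molecules, by 7.8 kcal/mol.

The second single point, on the same geometries, has a 13.3 kcal/mol barrier in electronic energy above the separated molecules at B3LYP-D3(BJ)/6-31G(d)//B3LYP-D3(BJ)/def2-SVP in the gas phase. Its figure for the two ends of the step is a reaction energy of -44.6 kcal/mol in electronic energy between the separate, relaxed molecules of the two sides at B3LYP-D3(BJ)/6-31G(d)//B3LYP-D3(BJ)/def2-SVP in the gas phase. In electronic energy in the gas phase, the change from B3LYP-D3(BJ)/def2-SVP to B3LYP-D3(BJ)/6-31G(d)//B3LYP-D3(BJ)/def2-SVP lowers the barrier, counted from the separated molecules, by 1.2 kcal/mol.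

The third single point delivers a 17.4 kcal/mol barrier in electronic energy above the separated molecules at M06-2X/6-31G(d)//B3LYP-D3(BJ)/def2-SVP in the gas phase. Its figure for the two ends of the step is a reaction energy of -45.9 kcal/mol in electronic energy between the separate, relaxed molecules of the two sides at M06-2X/6-31G(d)//B3LYP-D3(BJ)/def2-SVP in the gas phase. In electronic energy in the gas phase, the change from B3LYP-D3(BJ)/def2-SVP to M06-2X/6-31G(d)//B3LYP-D3(BJ)/def2-SVP raises the barrier, counted from the separated molecules, by 2.9 kcal/mol.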